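On the left of `C[N+:3](C)([O-:6])[CH2:4][C:1]#[C:8]c1ccccc1Cl>>C[N:3](C)[O:6][C:8](c1ccccc1Cl)=[C:1]=[CH2:4]`, the cationic nitrogen N3 bears two methyl groups, the anionic oxygen O6 and the methylene carbon C4. C4 joins N3 to the alkyne carbon C1, and the triple bond runs from C1 to C8, which carries a phenyl ring with a chlorine ortho to the alkyne. The step drawn here, read from left to right, is a [2,3] shift of propargylamine N-oxides to O-allenyl hydroxylamines. The reacting chain runs O6, N3, C4, C1, C8, with O6 and C8 at its two ends. The C8-O6 bond forms and the C4-N3 bond breaks. The C8-C1 triple bond becomes a double bond, and C1-C4 rises to a double bond. In the product on the right, O6 is bonded to both N3 and C8, and the formal charges are gone: N3 is a neutral nitrogen bearing two methyl groups and O6, while C8 bears O6 and the chlorinated ring. C1 is now the central carbon of an allene, double-bonded to C8 and to the terminal methylene carbon C4. Barriers from the reactant at its lowest located minimum, in electronic energy, in the gas phase, on geometries optimised at B3LYP-D3(BJ)/def2-SVP. The barrier of this step: 15.3 kcal/mol at B3LYP/def2-SVP; 15.0 kcal/mol at B3LYP-D3(BJ)/def2-SVP; the move, -0.3 kcal/mol. In its class the 36 steps computed alike have a median move of 0.0 kcal/mol; the middle eight tenths reach from -1.3 kcal/mol to +0.3 kcal/mol: this step lies inside that span. A small median move, 0.0 kcal/mol: the allowance is what to mind; take what B3LYP/def2-SVP gives for the barrier of a next step computed alike, add the class's median, and the result estimates the B3LYP-D3(BJ)/def2-SVP barrier within an allowance of 1.3 kcal/mol: for eight of ten or more of the counted steps the allowance was enough. By themselves this step's two barriers differ by 0.3 kcal/mol; once the median is added the distance is 0.3 kcal/mol (the sum: 15.3 kcal/mol): within the allowance. This step is itself among the 36 steps counted. On the same geometries the more reliable ωB97M-V/def2-TZVP gives this step a barrier of 24.9 kcal/mol.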